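Which nitrogen of this azide goes to which carbon of this alkene, and how high is the barrier each way?

Good question. Start with what the drawings tell you, well before any energy. The azide is `C=C[N:6]=[N+:5]=[N-:3]`: a vinyl group sits on N6, the middle nitrogen is N5, and the terminal N3 carries nothing at all. The alkene is `CC(C)/[CH:4]=[CH:1]\C`: a methyl group sits on C1, an isopropyl group sits on C4, and each of these two carbons also carries one hydrogen. The double bond between them is drawn cis.

Each end of the alkene bears one alkyl group, and the two ends differ in which one. The azide has two different ends as well. Its end nitrogens, N6 and N3, must each find a carbon, and the five atoms N6, N5, N3, C1 and C4 then close a ring. That leaves exactly two ways to pair them.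

Path 2 is drawn as `C=C[N:6]=[N+:5]=[N-:3].CC(C)/[CH:4]=[CH:1]\C>>C=C[N:6]1[N:5]=[N:3][C@@H:1](C)[C@H:4]1C(C)C`. In this path N6-C4 forms and N3-C1 forms. The carbon with the isopropyl group ends up bonded to the nitrogen with the vinyl group. Path 1 is drawn as `C=C[N:6]=[N+:5]=[N-:3].CC(C)/[CH:4]=[CH:1]\C>>C=C[N:6]1[N:5]=[N:3][C@H:4](C(C)C)[C@@H:1]1C`. There N6-C1 forms and N3-C4 forms. Now the carbon with the methyl group is the one bonded to the nitrogen with the vinyl group. On both paths C1-C4 drops to a single bond, and N6-N5 drops to a single bond. The vinyl group changes no bond of its own as drawn.

What would one expect from these structures alone? The forecaster reasoned that the two alkene carbons would be almost equivalent electronically. It thought that the isopropyl group would make C1 slightly the more nucleophilic carbon. That would tilt the pairing of C1 with N3 a little toward path 2. The forecaster judged that this bias would be small. It expected a stronger effect from the other side. In path 2 the vinyl group on N6 would come close to the branched isopropyl group on C4 as the ring closed. In path 1 N6 would meet C1 with its methyl group, and C4 would meet the bare N3. The forecaster expected that path 1 would have the lower barrier.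

Unless something else is named, barriers are counted from the separated molecules and given in electronic energy, in the gas phase, at ωB97M-V/def2-TZVP//B3LYP-D3(BJ)/def2-SVP. On the two barriers, the blind forecast that path 1 would have the lower barrier does not hold: the barrier in electronic energy above the separated molecules at ωB97M-V/def2-TZVP//B3LYP-D3(BJ)/def2-SVP in the gas phase on path 1, 21.1 kcal/mol, and that on path 2, 20.8 kcal/mol, are about the same.

Next, look at the saddle points themselves. On each path the reacting atoms form a ring of five atoms at the transition state. To say how far each new bond has come we need a yardstick: the bond orders are of Wiberg's kind, in the IAO basis, at B3LYP-D3(BJ)/def2-SVP. In the calculation, the transition state is early in both paths. Take path 2: N6-C4 has covered 31% of the way to its product bond order at the transition state of path 2, and N3-C1 has covered 40% of the way to its product bond order. Now path 1, with its pairing swapped: N6-C1 has covered 31% of the way to its product bond order at the transition state of path 1, and N3-C4 has covered 37% of the way to its product bond order. Set side by side, the two paths are about the same in the mean share of their change in bond order that the two forming bonds have made and the synchronicity, all at the transition state.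

The products are where the two paths part clearly. Path 2 ends at `C=CN1N=N[C@@H](C)[C@H]1C(C)C` and path 1 ends at `C=CN1N=N[C@H](C(C)C)[C@@H]1C`, two rings of five atoms with the two alkyl groups swapped. For these two products, the reaction energy in electronic energy between the separate, relaxed molecules of the two sides at ωB97M-V/def2-TZVP//B3LYP-D3(BJ)/def2-SVP in the gas phase on path 2, -31.8 kcal/mol, is higher than that on path 1, -34.4 kcal/mol.

Now return to your question about the barriers. Path 2 and path 1 start from the same two molecules. Put directly beside each other, the barrier in electronic energy above the separated molecules at ωB97M-V/def2-TZVP//B3LYP-D3(BJ)/def2-SVP in the gas phase of path 2 and that of path 1 lie 0.3 kcal/mol apart, which counts as about the same. For the answer you asked for, path 2 and path 1 lie too close to name a winner. Asked of the method behind the geometries, the barrier in electronic energy above the separated molecules at B3LYP-D3(BJ)/def2-SVP in the gas phase on path 1, 14.2 kcal/mol, and that on path 2, 14.3 kcal/mol, are about the same.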